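`C[S@@:4]([C@@H:3](C#N)[CH3:5])=[O:8]`

Look at the reacting atoms as drawn, and begin with the groups they carry. The sulfur S4 bears a methyl group and the oxygen O8, drawn with a double bond, and it is joined to C3. C3 bears a cyano group and one hydrogen, and it is joined to C5. And C5? It is a methyl carbon with three hydrogens, and H5 is one of them. No formal charge is drawn on any atom, and you will see that both C3 and S4 are drawn as stereocentres. Here is the whole reaction: `C[S@@:4]([C@@H:3](C#N)[CH3:5])=[O:8]>>N#C[CH:3]=[CH2:5].C[S:4][OH:8]`. The step drawn here, read from left to right, is a sulfoxide syn elimination.

What has to happen between the two sides? Read the bonds off the labels. H5 leaves C5, so the H5-C5 bond breaks. H5 arrives on O8, so the new bond H5-O8 forms. The C3-S4 bond breaks as well, and the sulfur departs from the carbon chain with its methyl group and with O8 still attached. That makes two bonds that break and one that forms. Two other bonds change their order: C5-C3 rises to a double bond, and S4-O8 drops to a single bond.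

What do you have at the end? One molecule goes in and two come out. One of them is `[CH2:5]=[CH:3]C#N`: C3 keeps its cyano group and its hydrogen, and C5 is now a methylene end with two hydrogens. The other is `C[S:4][OH:8]`: S4 keeps its methyl group and is bound to O8, and O8 bears the former H5. Which groups at the reacting atoms stay as they are? The cyano group on C3 and the methyl group on S4: their bonds appear nowhere among the bonds that change. Now take the five atoms that do the work. At the saddle point the reacting atoms H5, O8, S4, C3 and C5 form a ring of five atoms.

How far a bond has come means the share that it has made of its change in Wiberg bond order between the path's two ends; energies are electronic, at B3LYP-D3(BJ)/def2-SVP, in the gas phase, counted from the minimum at the reactant end of the path. The barrier comes to 19.3 kcal/mol, the reaction energy to +4.1 kcal/mol. The saddle point has H5-O8 at 1.28 Å (bond order 0.41), H5-C5 at 1.32 Å (bond order 0.48) and C3-S4 at 2.52 Å (bond order 0.34). On the mean the three forming and breaking bonds have come 52% of their way at the saddle point; the 34 steps of its class computed alike show a median of 50%, eight of ten between 49% and 52%: this step lies at the upper edge of that span, within a point of its end. Of these steps the half with a reaction energy of +1.1 kcal/mol or under has its saddle points at a median of 50%, the other half at 51%: within a point of each other: in this class the two halves do not part; this step is of the half with the higher reaction energies. Three classes computed alike, in the order of their median reaction energies, each with that median and with the median of how far the bonds have come at its saddle points: a retro-Diels-Alder loss of dinitrogen from the bicyclic adduct of an azine and an alkene, 208 steps: -35.3 kcal/mol, 39%; a [3,3]-sigmatropic rearrangement of an allylic cyanate or thiocyanate to an isocyanate or isothiocyanate, 162 steps: -29.8 kcal/mol, 38%; this step's class, 34 steps: +1.1 kcal/mol, 50%. In this step's class the bonds have come within 2 points of the class's median in eight of ten or more of the steps: so much to allow for on a next step of the class. A basis as small as def2-SVP describes oxidised sulfur poorly. With the geometries unchanged, a better level, ωB97M-V/def2-TZVP, gives this step a barrier of 33.3 kcal/mol. For steps of this kind ωB97M-V/def2-TZVP puts the reaction energy about 9 kcal/mol higher than B3LYP-D3(BJ)/def2-SVP does, which would make it about +13 kcal/mol for this step. At ωB97M-V/def2-TZVP the median reaction energy for this step's class would be about +10 kcal/mol in place of +1.1 kcal/mol.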